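On the azide `N#CC[N:4]=[N+:6]=[N-:7]`, N4 carries a cyanomethyl group, a methylene carbon with a cyano group on it. On the alkyne `c1cncc([C:9]#[CH:3])c1`, C9 carries a pyridine ring, joined through a ring carbon that is separated from the ring nitrogen by one further carbon, and C3 carries one hydrogen. The whole step as drawn: `N#CC[N:4]=[N+:6]=[N-:7].c1cncc([C:9]#[CH:3])c1>>N#CC[n:4]1[n:6][n:7][c:9](-c2cccnc2)[cH:3]1`. The step drawn here, read from left to right, is a 1,3-dipolar cycloaddition of an azide to an alkyne.

The azide is a chain of three nitrogens, N4, N6 and N7, joined by double bonds as drawn. N6 has the formal positive charge, N7 the formal negative charge, and N4 has no formal charge. The alkyne has its triple bond between C3 and C9, and these are the two carbons that react.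

Two bonds form. N4-C3 joins the azide nitrogen that holds the cyanomethyl group to the alkyne carbon that holds the hydrogen. N7-C9 joins the negatively charged end of the azide to the alkyne carbon that holds the pyridine ring. Of the two ways of pairing the azide ends with the alkyne carbons, the drawing has this one. N4-N6 and N6-N7, double bonds on the left, become ring bonds on the right, and C3-C9, a triple bond on the left, becomes a ring bond too. The bonds of the cyano group and of the pyridine ring stay as drawn.

New in the product is a five-membered triazole ring of N4, N6, N7, C9 and C3, with no formal charges as drawn. N4 bears the cyanomethyl group, C9 bears the pyridine ring, and C3, bonded to both of them, bears its hydrogen.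

The geometries come from B3LYP-D3(BJ)/def2-SVP; the barriers, electronic energies in the gas phase, count from the separated molecules. This step's barrier reads 13.9 kcal/mol at B3LYP-D3(BJ)/def2-SVP and 19.6 kcal/mol at ωB97M-V/def2-TZVP, a move by +5.7 kcal/mol. The 125 steps of its class computed alike show +5.8 kcal/mol in the median for that change, eight of ten between +5.1 kcal/mol and +6.7 kcal/mol: this step lies inside that span. What to allow for on a next step of this class computed alike: 0.9 kcal/mol around the barrier at B3LYP-D3(BJ)/def2-SVP with the class's median added, as in eight of ten or more of these steps. Tried on this step: 19.7 kcal/mol expected, 19.6 kcal/mol found at ωB97M-V/def2-TZVP: off by 0.1 kcal/mol, inside the allowance.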